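Two bonds are at stake in `F[B:3](F)[CH2:4]/[CH:9]=[CH:7]/c1ccccn1>>F[B:3](F)[C@H:7](c1ccccn1)[CH:9]=[CH2:4]`: B3-C7 forms and B3-C4 breaks. The boron atom B3 carries two fluorine atoms on both sides, and on the left it is bonded to the methylene carbon C4, at one end of a three-carbon chain. At the other end of that chain stands C7, which bears a pyridine ring attached through the ring carbon next to nitrogen. The three carbons C4, C9 and C7 stay connected, and what moves along them is the boron and the double bond: C4-C9 rises to a double bond, and C9-C7 drops to a single bond. On the right, C7 is bonded to boron, to the ring, to C9 and to one hydrogen, while C4 is a terminal methylene end.

The step drawn here, read from left to right, is a 1,3-borotropic shift of an allylboron compound.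

Two questions are open. How high is the saddle point that links these two structures? And how much does that height depend on the kind of energy in which it is told?

A barrier needs a convention: here the level is ωB97M-V/def2-TZVP//B3LYP-D3(BJ)/def2-SVP in the gas phase, energies are told in electronic energy and a barrier is measured from the reactant at its lowest located minimum, save where something else is named. For the passage of B3 from C4 to C7, the calculation arrives at a barrier of 30.4 kcal/mol at ωB97M-V/def2-TZVP//B3LYP-D3(BJ)/def2-SVP in the gas phase, in electronic energy, above the reactant at its lowest located minimum.

The bare electronic energy is the starting point of a series, and each further entry adds something to it. Zero-point energy is the next entry. Including it leaves a barrier of 29.8 kcal/mol at ωB97M-V/def2-TZVP//B3LYP-D3(BJ)/def2-SVP in the gas phase, in electronic energy with zero-point energy, above the reactant at its lowest located minimum. The enthalpy entry is a barrier of 29.2 kcal/mol at ωB97M-V/def2-TZVP//B3LYP-D3(BJ)/def2-SVP in the gas phase, in enthalpy, above the reactant at its lowest located minimum. In harmonic free energy, the same saddle point carries a barrier of 32.0 kcal/mol at ωB97M-V/def2-TZVP//B3LYP-D3(BJ)/def2-SVP in the gas phase, in free energy (harmonic, 1 atm), above the reactant at its lowest located minimum.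

The soft vibrations deserve a separate word. The treatment of low modes after Grimme gives each vibration an entropy between that of a harmonic oscillator and that of a free rotor, the closer to the rotor the softer the vibration, while zero-point energy and enthalpy stay harmonic. Applied to this saddle point and its reactant, that treatment yields a barrier of 31.1 kcal/mol at ωB97M-V/def2-TZVP//B3LYP-D3(BJ)/def2-SVP in the gas phase, in free energy (low modes after Grimme, 1 atm), above the reactant at its lowest located minimum.

The standard state is the last item in the series. Harmonic free energy at the other standard state comes to a barrier of 32.0 kcal/mol at ωB97M-V/def2-TZVP//B3LYP-D3(BJ)/def2-SVP in the gas phase, in free energy (harmonic, 1 M), above the reactant at its lowest located minimum. The treatment after Grimme at that standard state comes to a barrier of 31.1 kcal/mol at ωB97M-V/def2-TZVP//B3LYP-D3(BJ)/def2-SVP in the gas phase, in free energy (low modes after Grimme, 1 M), above the reactant at its lowest located minimum.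

What remains is where the step leads. The path ends with a 5.5 kcal/mol reaction energy at ωB97M-V/def2-TZVP//B3LYP-D3(BJ)/def2-SVP in the gas phase, in electronic energy, between the minima at the two ends of the path. The same two minima show a 6.9 kcal/mol reaction energy at B3LYP-D3(BJ)/def2-SVP in the gas phase, in electronic energy, between the minima at the two ends of the path.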